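When I read "the barrier" of a step, what number is that, given that one saddle point seems to carry several?

Let us begin with the bonds, and they come straight from the drawing: `CC[C:8]([C+](F)[CH:2]=[CH2:3])=[CH2:7]>>CC[C:8]1=C(F)[CH+:2][CH2:3][CH2:7]1`. One bond forms, C3-C7, and it joins the two methylene ends of the cation. No bond on the drawing breaks outright. C3-C2 drops to a single bond, C8-C7 drops to a single bond, and the bond between C8 and the carbon that bears fluorine rises to a double bond. The formal positive charge starts on the carbon that bears fluorine and ends on C2. The product carries a five-membered ring, and the ethyl group stays on C8.

As drawn, from left to right, this step is a 4 pi electrocyclic ring closure of a pentadienyl cation.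

Now your question, which is really several small ones. How high is the saddle point above the reactant? From which minimum do we count? What becomes of the figure when the energy method changes and the geometries stay as they are? And what becomes of it in a continuum solvent? Each answer is a correct barrier, so each one has to travel with its labels.

To quote a height at all, we need a convention: energies are given in electronic energy at ωB97M-V/def2-TZVP//B3LYP-D3(BJ)/def2-SVP in the gas phase, unless something else is named, and a barrier is counted from the reactant at its lowest located minimum. On that footing, the saddle point of this step has a barrier of 11.8 kcal/mol in electronic energy above the reactant at its lowest located minimum at ωB97M-V/def2-TZVP//B3LYP-D3(BJ)/def2-SVP in the gas phase.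

Take the starting point of the count next. The path of this step has a minimum at its reactant end, and that minimum is a starting point of its own. The same saddle point also has a barrier of 8.9 kcal/mol in electronic energy above the minimum at the reactant end of the path at ωB97M-V/def2-TZVP//B3LYP-D3(BJ)/def2-SVP in the gas phase.

Then comes the method. Hold every structure still and recompute only the energies.

With the saddle point and the minima on both sides kept as optimised at B3LYP-D3(BJ)/def2-SVP, the barrier in electronic energy above the reactant at its lowest located minimum in the gas phase comes to 13.3 kcal/mol at B3LYP-D3(BJ)/def2-SVP, 14.2 kcal/mol at B3LYP/6-31G(d), 13.0 kcal/mol at B3LYP-D3(BJ)/6-31G(d) and 11.8 kcal/mol at ωB97M-V/def2-TZVP.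

Two of these figures can also be read as shifts against the method that produced the geometries. For the first, set against B3LYP-D3(BJ)/def2-SVP, B3LYP/6-31G(d)//B3LYP-D3(BJ)/def2-SVP moves the barrier, counted from the reactant at its lowest located minimum, by 0.9 kcal/mol, which counts as about the same, both in electronic energy in the gas phase. For the second, set against B3LYP-D3(BJ)/def2-SVP, B3LYP-D3(BJ)/6-31G(d)//B3LYP-D3(BJ)/def2-SVP moves the barrier, counted from the reactant at its lowest located minimum, by 0.3 kcal/mol, which counts as about the same, both in electronic energy in the gas phase.

The medium comes last, and here the geometry's own method is the reference. We take one solvent in two continuum models, and then a second solvent in the same two models.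

In the first model, going from the gas phase to a conductor-like polarizable continuum model of acetonitrile at B3LYP-D3(BJ)/def2-SVP, in electronic energy, lowers the barrier, counted from the reactant at its lowest located minimum, by 2.9 kcal/mol. In the second, going from the gas phase to the SMD (solvation model based on density) continuum model of acetonitrile at B3LYP-D3(BJ)/def2-SVP, in electronic energy, lowers the barrier, counted from the reactant at its lowest located minimum, by 3.7 kcal/mol.

For the other solvent, going from the gas phase to a conductor-like polarizable continuum model of toluene at B3LYP-D3(BJ)/def2-SVP, in electronic energy, lowers the barrier, counted from the reactant at its lowest located minimum, by 1.6 kcal/mol. With its second model, going from the gas phase to the SMD (solvation model based on density) continuum model of toluene at B3LYP-D3(BJ)/def2-SVP, in electronic energy, lowers the barrier, counted from the reactant at its lowest located minimum, by 2.1 kcal/mol.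

So where does the step lead? Two figures answer that, both taken between the ends of the path.

The step has a reaction energy of -22.1 kcal/mol in electronic energy between the minima at the two ends of the path at B3LYP-D3(BJ)/def2-SVP in the gas phase.

It also has a reaction energy of -24.0 kcal/mol in electronic energy between the minima at the two ends of the path at ωB97M-V/def2-TZVP//B3LYP-D3(BJ)/def2-SVP in the gas phase.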